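As drawn, each reacting ketene carbon stands next to a carbon bearing one bromine and one hydrogen: `O=[C:7]=[CH:8]Br.BrC=[C:1]=[O:9]>>O=[C:7]1[C@H:8](Br)/[C:1](=C\Br)[O:9]1`.

The step drawn here, read from left to right, is a [2+2] cycloaddition of two ketenes to a 4-alkylidene beta-lactone (the diketene type).

The two partners are one and the same compound, `O=C=CBr`, and the labels separate their roles. In the first partner, `O=[C:7]=[CH:8]Br`, C7 is the central ketene carbon, double-bonded to an unlabelled oxygen and to C8, and C8 carries a bromine and a hydrogen. In the second partner, `BrC=[C:1]=[O:9]`, C1 is the central ketene carbon, double-bonded to O9 and to an unlabelled carbon that carries the other bromine and a hydrogen. The first partner reacts at its carbon-carbon double bond, through C7 and C8. The second reacts at its carbon-oxygen double bond, through C1 and O9, and its carbon-carbon double bond remains in the product as drawn.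

Two bonds form: C8-C1 joins the partners carbon to carbon, and C7-O9 joins them carbon to oxygen. C8-C7 drops to a single bond, and C1-O9 drops to a single bond. The drawn structures give these changes and leave their timing open.

The product holds a new four-membered ring of C7, C8, C1 and O9. In it, C7 bears the unlabelled oxygen as a carbonyl group, C8 bears the bromine and the hydrogen with a defined configuration, C1 bears the exocyclic double bond to the bromine-bearing carbon, with its geometry defined, and O9 links C1 and C7.

Both barriers count from the separated molecules, at B3LYP-D3(BJ)/def2-SVP in the gas phase, with geometries and harmonic frequencies of that level; in this class two molecules meet at the saddle point. Added here is the change in zero-point energy, the energy that a molecule's vibrations keep even at absolute zero. This reaction's barrier: 16.1 kcal/mol in electronic energy, 17.0 kcal/mol with zero-point energy; the correction is +0.9 kcal/mol. Four in five of 272 counted reactions of the class show a correction from +0.8 kcal/mol to +1.9 kcal/mol, median +1.3 kcal/mol. What to try on a further reaction of the class: add 1.3 kcal/mol, allow a margin of 0.6 kcal/mol; at least four cases in five stayed inside that. Here: 16.1 kcal/mol plus 1.3 kcal/mol makes 17.4 kcal/mol, against 17.0 kcal/mol computed: 0.4 kcal/mol apart, inside the margin.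

How often such an estimate holds was counted on some computed cases of the class; for further cases it may hold less often.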